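The step `[CH3:6][CH3:5].[H]/N=C(/C)[C:1](C)=[CH2:8]>>[CH2:6]=[CH2:5].[H]/N=C(/C)[CH:1](C)[CH3:8]` passes through a saddle point at which six reacting atoms form a ring: C1, H5, C5, C6, H6 and C8. Read from the drawn structures, `[CH3:6][CH3:5]` hands one hydrogen from each of its carbons to the two ends of the carbon-carbon double bond of `[H]/N=C(/C)[C:1](=[CH2:8])C`. C5-H5 breaks and C6-H6 breaks; C1-H5 forms and C8-H6 forms. C5-C6 rises to a double bond, and C1-C8 drops to a single bond. C8, a methylene end in the reactant, is a methyl carbon in the product, and the carbon-nitrogen double bond is drawn on both sides.

The saddle point and the minima on both sides were optimised at B3LYP-D3(BJ)/def2-SVP in gas phase. Three further levels, B3LYP/def2-SVP, M06-2X/def2-TZVP and ωB97M-V/def2-TZVP, enter as single points on those geometries. How high is the barrier at each of the four levels? What reaction energy does each give? By how much does each single point differ from the level of the geometry? These questions concern this one saddle point, and the discussion gives its numbers level by level, with no ranking of the levels.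

For the energies, barriers are counted from the separated molecules; unless something else is named they are given in electronic energy, in the gas phase, at B3LYP-D3(BJ)/def2-SVP. The level of the geometry gives a barrier in electronic energy above the separated molecules at B3LYP-D3(BJ)/def2-SVP in the gas phase that comes to 44.6 kcal/mol. The first single point delivers a barrier in electronic energy above the separated molecules at B3LYP/def2-SVP//B3LYP-D3(BJ)/def2-SVP in the gas phase that comes to 50.9 kcal/mol. The second returns a barrier in electronic energy above the separated molecules at M06-2X/def2-TZVP//B3LYP-D3(BJ)/def2-SVP in the gas phase that comes to 52.4 kcal/mol. The third gives a barrier in electronic energy above the separated molecules at ωB97M-V/def2-TZVP//B3LYP-D3(BJ)/def2-SVP in the gas phase that comes to 53.2 kcal/mol.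

What of the two sides of the reaction, the products against the reactants? The level of the geometry gives a reaction energy in electronic energy between the separate, relaxed molecules of the two sides at B3LYP-D3(BJ)/def2-SVP in the gas phase that comes to 7.9 kcal/mol. The first single point delivers a reaction energy in electronic energy between the separate, relaxed molecules of the two sides at B3LYP/def2-SVP//B3LYP-D3(BJ)/def2-SVP in the gas phase that comes to 8.4 kcal/mol. The second returns a reaction energy in electronic energy between the separate, relaxed molecules of the two sides at M06-2X/def2-TZVP//B3LYP-D3(BJ)/def2-SVP in the gas phase that comes to 6.7 kcal/mol. The third gives a reaction energy in electronic energy between the separate, relaxed molecules of the two sides at ωB97M-V/def2-TZVP//B3LYP-D3(BJ)/def2-SVP in the gas phase that comes to 6.1 kcal/mol.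

That leaves the barrier differences against the level of the geometry, taken in the same order. For the first single point, in electronic energy in the gas phase, the change from B3LYP-D3(BJ)/def2-SVP to B3LYP/def2-SVP//B3LYP-D3(BJ)/def2-SVP raises the barrier, counted from the separated molecules, by 6.3 kcal/mol. For the second, in electronic energy in the gas phase, the change from B3LYP-D3(BJ)/def2-SVP to M06-2X/def2-TZVP//B3LYP-D3(BJ)/def2-SVP raises the barrier, counted from the separated molecules, by 7.8 kcal/mol. For the third, in electronic energy in the gas phase, the change from B3LYP-D3(BJ)/def2-SVP to ωB97M-V/def2-TZVP//B3LYP-D3(BJ)/def2-SVP raises the barrier, counted from the separated molecules, by 8.6 kcal/mol.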